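Two drawings open this case: `[H]/[N:5]=[C:8](/O)[CH3:7]>>[H]/[O+]=[C-:8]\[NH:5][CH3:7]` for the first reaction and `C/[C:10]([CH:2]=O)=[C:3](/C)N>>C[CH:10]1[C:2](=O)[C:3]1(C)N` for the second reaction. How close do the barriers of the methyl shift from carbon to nitrogen and of the ring closure of the unsaturated amino aldehyde lie, in electronic energy and in free energy?

The first reaction starts from an imine that carries a hydrogen on its nitrogen. Its imine carbon bears two groups, a hydroxyl group and a methyl group. In the labels of the drawing the nitrogen is N5, the imine carbon is C8 and the methyl carbon is C7. The hydrogens of this reactant sit on the nitrogen, on the oxygen and on the methyl group, and each stays on its atom. The change is a shift of the whole methyl group. C7-C8 breaks and C7-N5 forms in the same step, so the methyl group leaves C8 and arrives on N5. C8-N5 drops to a single bond. At the transition state the reacting atoms form a ring of three atoms: C7, C8 and N5. The nitrogen of the product bears a methyl group beside its hydrogen. C8 is left with two neighbours, N5 and the oxygen, and is drawn with a formal negative charge. The oxygen keeps its hydrogen, is drawn doubly bonded to C8 and carries a formal positive charge. The reactant is drawn with no formal charge, so this pair of opposite charges is new at the end.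

The second reaction starts from an aldehyde built on a carbon-carbon double bond. The aldehyde carbon is C2, and H2 is the hydrogen it carries. C2 stands on C10, one end of the double bond, and C10 also bears a methyl group. C3 is the other end of the double bond; it bears a methyl group and an amino group. The hydrogens of this reactant sit on the two methyl groups, on the amino group and on C2. Two bonds form here and one breaks. C2-H2 breaks and C10-H2 forms, so H2 moves from the aldehyde carbon to its neighbour. C3-C2 forms in the same step, and C3-C10 drops to a single bond. None of the bonds to the two methyl groups or to the amino group changes. At the transition state the reacting atoms form a ring of four atoms: C2, C3, C10 and H2. The product is a ketone in a ring of three carbon atoms, C2, C3 and C10, with the carbonyl group on C2. C10 now bears the former H2 and a methyl group, and C3 keeps its methyl group and its amino group. Neither side of this drawing carries a formal charge.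

Read side by side, the two drawings share a shift between neighbouring atoms: a methyl group travels from carbon to nitrogen in the first reaction, and a hydrogen travels from carbon to carbon in the second reaction. In each drawing a double bond between heavy atoms also becomes a single bond. They part elsewhere. The second reaction closes a ring and the first reaction closes none. The first reaction ends in formal charges, and the second reaction ends free of them. The heteroatoms stand in different places too: the first reaction holds its nitrogen in the bonds that change and its oxygen on the carbon that loses the methyl group, and the second reaction holds its oxygen in the carbonyl group and its nitrogen in the amino group.

With both structures read, in the second reaction a hydrogen is among the atoms whose bonds form or break, in the first reaction none is; both start from one molecule and end as one; the two are paired because their electronic barriers lie within 5.0 kcal/mol, their heavy atoms within three, they share no molecule and are not of one class. The level is ωB97M-V/def2-TZVP on geometries from B3LYP-D3(BJ)/def2-SVP in the gas phase throughout; each barrier is counted from the minimum at the reactant end of the path. A frequency calculation at B3LYP-D3(BJ)/def2-SVP gives the zero-point and thermal terms; the temperature is 298.15 K.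

The first reaction's barrier in kcal/mol: electronic energy 96.3; with zero-point energy 94.1; enthalpy 94.0; free energy (harmonic, 1 atm) 94.3; free energy (low modes after Grimme, 1 M) 94.3. For the second reaction, in kcal/mol: 97.0 in electronic energy, 93.5 with zero-point energy, 93.2 as an enthalpy, 94.0 as a free energy (harmonic, 1 atm), 93.9 as a free energy (low modes after Grimme, 1 M). A move of the standard state from 1 atm to 1 M changes neither free-energy barrier: one species goes in and one saddle point comes out in each reaction. What is left of the last step once the standard state is set aside, 0.0 in the first reaction and -0.1 kcal/mol in the second, is the low modes' treatment after Grimme.

In electronic energy and in free energy (low modes after Grimme, 1 M) alike the two barriers lie within 1.0 kcal/mol of each other. Step by step, the first reaction's barrier less the second's changes by +1.3 with zero-point energy, by +0.2 on the way to enthalpy, by -0.5 on the way to free energy and by +0.1 kcal/mol in the last step: together +1.1 kcal/mol, from -0.7 kcal/mol in electronic energy to +0.4 kcal/mol in free energy (low modes after Grimme, 1 M); a plus raises the first reaction's barrier against the second's. The largest of the four parts is that of zero-point energy; among pairs of this kind (a hydrogen at the changing bonds in one reaction alone; both from one molecule to one) chosen as this one is, computed alike, in which one step leads at all, it is that step in 74 of every 100. With zero-point energy the second reaction's barrier changes by -3.5 and the first reaction's by -2.2 kcal/mol: the lower step is the second reaction's.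

C2-H2 breaks at the aldehyde end of the drawn reactant, where H2 stands on the carbonyl carbon C2. The drawings show five bonds to hydrogen at the start of the first reaction and nine at the start of the second. The first reaction has five modes above 2,500 cm-1 in the reactant and five at the saddle point; the second has nine and eight; in both the first count equals the number of bonds to hydrogen atoms; C2-H2, the one bond to hydrogen that breaks in the second reaction, stands beside one such mode that is missing at its saddle point; the first reaction has no bond to hydrogen that breaks and keeps every such mode. The modes above 2,500 cm-1 move the first reaction's barrier by -0.2 and the second's by -4.4 kcal/mol: the second reaction's part is the lower; all other modes together move the first's by -2.0 and the second's by +0.9 kcal/mol. In this pair, as in 79 of 100 of its kind, the lower zero-point step is that of the reaction with a hydrogen among the atoms whose bonds form or break; here every pair of the kind is counted, whichever step leads, and only the two zero-point steps are compared. In the second reaction one stretch of a bond to hydrogen, a mode above 2,500 cm-1, is there in the reactant and not at the saddle point: that of the bond that breaks; its zero-point energy comes off the barrier; all other modes together close again 2.9 kcal/mol of the gap of 4.2 kcal/mol that the modes above 2,500 cm-1 put between the two zero-point steps.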